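Study notes on one radical step: `O(c1[c:6]cc(cc1C(C)(C)C)N1CCC(=O)NC1=O)C[CH:2]=[CH2:5]>>N1(C(=O)NC(=O)CC1)c1c[c:6]2[CH2:5][CH:2]COc2c(c1)C(C)(C)C`. C6 is the radical carbon of the arene, and the ring carbon next to it carries the ether oxygen. The tert-butyl group stands on the neighbouring ring carbon on the other side of that oxygen. The six-membered ring with the two carbonyl groups hangs on the arene through a nitrogen, meta to C6. From the oxygen the chain runs through a methylene group to C2, and C2 is doubly bonded to the terminal methylene carbon C5. The bond that has to form is C5-C6, and C5-C2 falls to a single bond. In the product the radical sits on C2. What happens here is a closure of a six-membered ring by an aryl radical at an allyl group.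

The forecaster reasoned that the aryl radical would be very reactive. The forecaster argued that trading an alkene pi bond for a strong carbon-carbon sigma bond should release much energy, so the transition state should be early, with a long forming bond. The short chain through the ether oxygen was expected to be the limiting factor. The forecaster judged that the barrier should sit above that of the intermolecular analogue. The tert-butyl group should push the allyl group toward the radical side and help slightly. The remote ring should have little effect.

Now the saddle point itself, which shows a C5-C6 separation of 2.32 Å in the transition state and C5-C2 at 1.34 Å at the transition state. On the forming bond, the guess of 2.27 Å for C5-C6 proved 0.05 Å too short. For the two outer pictures, note C5-C2 at 1.32 Å at the path's start, C5-C2 at 1.48 Å in the path's last minimum and C5-C6 at 1.51 Å at the path's end.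

How high is the climb? The zero is the reactant-side minimum, in gas-phase electronic energy. The neural network potential OrbMol v2 produced energies and coordinates. This step has a barrier that comes to 7.9 kcal/mol. The blind guess of 8.0 kcal/mol for the barrier lay 0.1 kcal/mol too high. The energy balance of the step is a reaction energy of -38.2 kcal/mol from start to end of the path. The barrier rests on one starting conformer. The potential approximates ωB97M-V in def2-TZVPD.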